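`O=[C:2]=[CH2:1].CCO[CH:3]=[CH2:7]>>CCO[CH:3]1[CH2:1][C:2](=O)[CH2:7]1`

`O=[C:2]=[CH:1]F.CCO[CH:3]=[CH2:7]>>CCO[C@H:3]1[C@H:1](F)[C:2](=O)[CH2:7]1`

Taken from left to right as drawn, each of the two reactions is a [2+2] cycloaddition of a ketene with an alkene to a cyclobutanone.

C1 carries two hydrogens in the hydrogen member; in the fluoro member a fluorine stands in place of one of them. The left-hand side of the hydrogen member holds the ketene `O=[C:2]=[CH2:1]` and the alkene `CCO[CH:3]=[CH2:7]`, and its right-hand side holds the cyclobutanone `CCO[CH:3]1[CH2:1][C:2](=O)[CH2:7]1`. The fluoro member has the ketene `O=[C:2]=[CH:1]F` with the same alkene on the left-hand side and the cyclobutanone `CCO[C@H:3]1[C@H:1](F)[C:2](=O)[CH2:7]1` on the right-hand side. In both members the right-hand side has two bonds that the left-hand side lacks, C1-C3 and C2-C7, and these new bonds close the ring C1, C2, C7, C3. C1-C2 drops to a single bond, and C7-C3 drops to a single bond. The changed group stands on C1 on both sides, and C1 is itself an atom whose bonds change: on the left-hand side it is double-bonded to C2, and on the right-hand side it is a ring atom bonded to C2 and C3.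

Only the kind of energy changes; level and medium stay B3LYP-D3(BJ)/def2-SVP and the gas phase; the structures of reactants and products were optimised once, at B3LYP-D3(BJ)/def2-SVP, and their harmonic frequencies come from that level too; a reaction energy is, for both members, the difference between the separate, relaxed molecules of the two sides, left-hand side subtracted from right-hand side; lower means further towards the negative; at 1.0 kcal/mol or less apart, two reaction energies are too close to call; free energy is meant at 298.15 K, with each molecule as an ideal gas at 1 atm; a product that is one molecule has less free motion than the two reactants had, and only the free energy counts that loss of entropy. In electronic energy the hydrogen member shows a reaction energy of -22.8 kcal/mol, the fluoro member one of -38.3 kcal/mol, so that the fluoro member lies 15.5 kcal/mol lower. Taken in free energy, the reaction energy is -7.3 kcal/mol in the hydrogen member's case and -22.2 kcal/mol in the fluoro member's; the fluoro member's reaction energy is the lower of the two, by 14.9 kcal/mol. Run the fluoro member's reaction forwards and the hydrogen member's backwards, on paper: the energy of that exchange is the fluoro member's reaction energy less the hydrogen member's. The hydrogen member's reaction energy shifts by +15.5 kcal/mol between electronic energy and free energy; the fluoro member's shifts by +16.1 kcal/mol; that takes the difference from -15.5 kcal/mol to -14.9 kcal/mol: a change of 0.6 kcal/mol. For 40 counted pairs from 53 reactions of the class, 0.4 kcal/mol is the median size of a difference's change, 17.0 kcal/mol that of a reaction energy's shift; in eight pairs out of ten the change is 0.6 kcal/mol or less; a lower member can be named in electronic energy in 36 pairs: in free energy the same member is lower in 35, the other in none, and the call is too close in 1; the pairs counted for the class include this pair. For a pair of the class that was not counted, take the difference as it stands in electronic energy and use that value in free energy: eight pairs out of ten stay within 0.6 kcal/mol; in 35 of the 36 ranked pairs the lower member stays the same; for a single reaction energy the median shift is 17.0 kcal/mol: at least twice a difference's 0.4 kcal/mol; the 0.6 kcal/mol reflects how the differences scatter, not how accurate the harmonic treatment is. This pair: a change of 0.6 kcal/mol in the difference, within the 0.6 kcal/mol that covers eight pairs in ten; and the fluoro member keeps the lower reaction energy from electronic energy to free energy.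

How often such an estimate holds was counted on some computed cases of the class; for further cases it may hold less often.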